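`CC(=O)/[CH:1]=[N+:8](/C)[O-:2].COC[CH:7]=[CH2:9]`

Right, let us stand at the board and take the drawing slowly. C1 carries an acetyl group and one hydrogen, and a double bond joins it to N8. N8 carries a methyl group and the formal positive charge, and it is bonded to O2, which holds the formal negative charge. In the other partner, C7 carries the methoxymethyl group, and C9 is the methylene end of the double bond C7-C9. With these labels, the whole reaction on our board reads `CC(=O)/[CH:1]=[N+:8](/C)[O-:2].COC[CH:7]=[CH2:9]>>COC[C@H:7]1[C@@H:1](C(C)=O)[N:8](C)[O:2][CH2:9]1`.

The step drawn here, read from left to right, is a 1,3-dipolar cycloaddition of a nitrone to an alkene.

Let us read the right-hand side. Two bonds form, C1-C7 and O2-C9. C1-N8 drops to a single bond, and C7-C9 drops to a single bond. The drawn product has a ring of five atoms, C1, N8, O2, C9 and C7, and the formal charges on N8 and O2 are gone. The acetyl group stays on C1, the methyl group on N8 and the methoxymethyl group on C7. The path we follow is the exo one, with methoxymethyl as the reference group, and it is s-trans at the carbonyl group on C1.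

We need our conventions on the board now. For all that comes, here the level is B3LYP-D3(BJ)/def2-SVP in the gas phase, energies are told in electronic energy and a barrier is measured from the complex of the two partners, save where something else is named. By bond order is meant the Wiberg bond order in the IAO basis.

We walk from the reactant end with our eyes on C1 and C7, and on O2 and C9. Stopping at these four atoms, we find that at 50% of the stretch of the path in which the bonds change, the electronic energy at B3LYP-D3(BJ)/def2-SVP in the gas phase is 16.5 kcal/mol above the complex of the two partners, with C1-C7 at 2.24 Å (bond order 0.35), O2-C9 at 2.05 Å (0.38). Where does the transition state lie? 52% of the stretch of the path in which the bonds change lies before the transition state. For that saddle point the calculation has a barrier that comes to 16.5 kcal/mol above the complex of the two partners, in electronic energy at B3LYP-D3(BJ)/def2-SVP in the gas phase. Beside it stands a barrier that comes to 19.7 kcal/mol above the complex of the two partners, in electronic energy at ωB97M-V/def2-TZVP//B3LYP-D3(BJ)/def2-SVP in the gas phase.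

How far have the two forming bonds come at that saddle point? At the transition state the two forming bonds stand, on average, at 40% of their change in bond order; under 40% counts as early and over 60% as late, so it is central; the per cent of the stretch measures something else, the place on the way. And do C1-C7 and O2-C9 change together or one after the other? Along the path O2-C9 and C1-C7 change together. The path runs in one stage.

Let us walk on and read the same four atoms again, C1 and C7, then O2 and C9. There we find that at 97% of the stretch of the path in which the bonds change, the electronic energy at B3LYP-D3(BJ)/def2-SVP in the gas phase is 11.7 kcal/mol below the complex of the two partners, with C1-C7 at 1.70 Å (bond order 0.88), O2-C9 at 1.55 Å (0.89). The path goes on beyond the point at 97% of that stretch: the energy there is still 8.2 kcal/mol above the minimum at the product end of the path. For the whole step the calculation has a reaction energy that comes to -19.9 kcal/mol between the minima at the two ends of the path, in electronic energy at B3LYP-D3(BJ)/def2-SVP in the gas phase.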